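`c1ccc(C[C@@H:7]2[CH:6]=[N:4][CH2:2]2)cc1`

A benzyl group sits on C7, the one ring carbon with a substituent other than hydrogen, and its phenyl ring stands one methylene carbon away from C7. C7 also carries one hydrogen and is drawn as a stereocentre. Its two ring neighbours are C6, which carries one hydrogen, and C2, a methylene carbon with two hydrogens. N4 joins C6 to C2, by a double bond to C6 and a single bond to C2. C7, C6, N4 and C2 make up a four-membered ring. The step as drawn is `c1ccc(C[C@@H:7]2[CH:6]=[N:4][CH2:2]2)cc1>>c1ccc(C/[CH:7]=[CH:6]\[N:4]=[CH2:2])cc1`. As drawn, from left to right, this step is a four-electron ring opening of a 1-azetine.

On the left stands the ring compound, on the right an open chain of the same atoms; both structures are neutral, and the two are isomers. Along the chain on the right, C2 is a terminal methylene carbon double-bonded to N4, N4 is singly bonded to C6, C6 is double-bonded to C7, and C7 carries the benzyl group. A comparison of the two drawings, bond by bond, gives the changes. C7-C2 breaks, so the four ring atoms become a four-atom chain with C7 and C2 at its ends. C7-C6 rises to a double bond. N4-C2 rises to a double bond. C6-N4 drops to a single bond. No bond forms between atoms that are unbonded on the left: every bond of the chain already stands in the ring. Each hydrogen stays on its carbon, with two on C2, one on C6 and one on C7, and the benzyl group stays on C7. The stereocentre at C7 is gone on the right, where C7 is a doubly bonded carbon bearing one hydrogen and the benzyl group. The right-hand structure is drawn with the benzyl group and N4 on the same side of the C7-C6 double bond. The question for this step is how far these four bond changes have come at its saddle point.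

How far a bond has come means the share that it has made of its change in Wiberg bond order between the path's two ends; energies are electronic, at B3LYP-D3(BJ)/def2-SVP, in the gas phase, counted from the minimum at the reactant end of the path. This step's barrier is 38.4 kcal/mol and its reaction energy -5.7 kcal/mol. At the saddle point C7-C2 measures 2.15 Å (bond order 0.58). 44%: so far the breaking bond has come at the saddle point; over 284 steps of the class, computed alike, the median is 46%, and the middle eight tenths run from 44% to 50%: this step lies at the lower edge of that span. Cut in two at their median reaction energy, -6.2 kcal/mol, these steps part so: the more downhill half has its saddle points at a median of 45%, the other half at 47%: in this class the bonds have come less far at the saddle points of the more downhill steps; this step is of the less downhill half. Three classes computed alike, in the order of their median reaction energies, each with that median and with the median of how far the bonds have come at its saddle points: 165 steps of the kind a Curtius rearrangement: -47.7 kcal/mol, 35%; 120 steps of the kind a propargyl Claisen-type [3,3]-sigmatropic rearrangement to an allene: -24.9 kcal/mol, 38%; this step's own class, 284 steps: -6.2 kcal/mol, 46%. At the more reliable ωB97M-V/def2-TZVP the median reaction energy for the Curtius rearrangement would be about -56 kcal/mol in place of -47.7 kcal/mol.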